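`C[N:7]1[C:9](=[O:4])[C:6](=O)[C:5](Cl)=[C:2]1c1cc(F)cc(F)c1>>C/[N:7]=[C:2](\c1cc(F)cc(F)c1)[C:5](Cl)=[C:6]=O.[C-:9]#[O+:4]`

`C[N:7]1[C:9](=[O:4])[C:6](=O)[C:5](Cl)=[C:2]1c1c(F)c(F)c(F)c(F)c1F>>C/[N:7]=[C:2](\c1c(F)c(F)c(F)c(F)c1F)[C:5](Cl)=[C:6]=O.[C-:9]#[O+:4]`

Taken from left to right as drawn, the one reaction is a loss of carbon monoxide from a pyrrole-2,3-dione to an imidoylketene and so is the other.

Same in both, the 3,5-difluorophenyl member and the pentafluorophenyl member: the left-hand side is one molecule, built on a five-membered ring. Going round that ring: N7, C9, C6, C5, C2. C9 carries O4 as its carbonyl oxygen, C6 carries a carbonyl oxygen of its own, and C5 and C2 share the ring double bond. The right-hand side is two molecules: the open-chain imidoylketene, and C9 with O4 as carbon monoxide.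

Bonds gone in both: N7-C9 breaks and C9-C6 breaks, and the ring is gone with them. No bond on the right-hand side joins two atoms that are unbonded on the left-hand side. The changes among bonded pairs: N7-C2 rises to a double bond, the imine end of the chain. C6-C5 rises to a double bond, the ketene end. C5-C2 drops to a single bond. C9-O4 rises to a triple bond.

The one group that changes is the aryl ring on C2. In the 3,5-difluorophenyl member it has fluorine on two ring positions, both meta to the carbon bonded to C2, and hydrogen on the other three. In the pentafluorophenyl member all five positions hold fluorine. On the left-hand side this group stands on C2, an atom whose bonds change, next to N7 and C5. On the right-hand side it stands on that same atom, now the imine carbon.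

The structures of reactants and products were optimised once, at B3LYP-D3(BJ)/def2-SVP, and their harmonic frequencies come from that level too; a difference of 1.0 kcal/mol or less is too close to call; above that, the lower reaction energy is the more negative or less positive one; right-hand side less left-hand side, taken between the separate, relaxed molecules of the two sides: that is either member's reaction energy; the four reaction energies are computed at B3LYP-D3(BJ)/def2-SVP for the gas phase; each free energy is that of ideal gases at 1 atm and 298.15 K; one molecule ends as two in both reactions: translation and rotation are gained at the cost of vibration, a gain of entropy that the free energy counts and the electronic energy does not.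

In electronic energy, 45.9 kcal/mol is computed as the reaction energy of the 3,5-difluorophenyl member, 43.8 kcal/mol as that of the pentafluorophenyl member: a difference of 2.1 kcal/mol, and the pentafluorophenyl member lies lower.

The 3,5-difluorophenyl member has a reaction energy of 28.7 kcal/mol in free energy, the pentafluorophenyl member one of 27.1 kcal/mol: a difference of 1.6 kcal/mol, and the pentafluorophenyl member lies lower.

The pentafluorophenyl member's reaction energy less the 3,5-difluorophenyl member's equals the energy of an exchange on paper, in which the pentafluorophenyl member's reaction runs forwards and the 3,5-difluorophenyl member's backwards.

From electronic energy to free energy, -17.2 kcal/mol is the shift of the 3,5-difluorophenyl member's reaction energy and -16.7 kcal/mol that of the pentafluorophenyl member's; the difference reads -2.1 kcal/mol in electronic energy and -1.6 kcal/mol in free energy and so changes by 0.5 kcal/mol.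

For 202 pairs from 139 reactions of the class, 0.4 kcal/mol is the median size of a difference's change, 16.5 kcal/mol that of a reaction energy's shift; in eight pairs out of ten the change is 0.8 kcal/mol or less; 150 pairs can be ranked in electronic energy, and in free energy the ranking is unchanged in 144, reversed in none and lost, as too close, in 6; that count includes this pair.

If a further pair from the class is to be judged, no correction is applied: the difference in electronic energy is taken over in free energy, and eight times out of ten that misses by 0.8 kcal/mol or less; the ranking is kept in 144 of 150 ranked pairs; for a single reaction energy the median shift is 16.5 kcal/mol, two times the difference's 0.4 kcal/mol or more; what is measured is the change of the kind of energy, not the error of the harmonic treatment.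

This pair's own difference changes by 0.5 kcal/mol between the two settings, within the rule's 0.8 kcal/mol; and the pentafluorophenyl member keeps the lower reaction energy from electronic energy to free energy.

How often such an estimate holds was counted on some computed cases of the class; for further cases it may hold less often.

On the same geometries the more reliable ωB97M-V/def2-TZVP gives electronic reaction energies of +35.3 kcal/mol for the 3,5-difluorophenyl member and +33.5 kcal/mol for the pentafluorophenyl member.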